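In `O=C(c1cccs1)/[CH:3]=[CH:7]/c1ccc(OC[C@H]2CS2)cc1.C1[CH:5]=[CH:4][CH:9]=[CH:2]1.FC(F)(F)c1cc(NC(=S)NC2CCCCC2)cc(C(F)(F)F)c1>>O=C(c1cccs1)[C@H:3]1[C@H:7](c2ccc(OC[C@H]3CS3)cc2)[C@@H:5]2C[C@H:2]1[CH:9]=[CH:4]2.FC(F)(F)c1cc(NC(=S)NC2CCCCC2)cc(C(F)(F)F)c1` the bonds to make are C7-C5 and C3-C2. In kind, the step is a Diels-Alder reaction of an unsaturated carbonyl compound with a thiourea beside it. C3-C7 becomes a single bond, C5-C4 drops to a single bond, C9-C2 becomes a single bond, and C4-C9 becomes double.

Now for what sits on those atoms. In the substrate, C3 carries the carbonyl group, and the carbonyl carbon carries the thiophene ring. C7 carries a benzene ring with an ether arm para to it. That arm finishes in a three-membered ring of two carbons and one sulfur. C5 and C2 are the carbons of the cyclopentadiene bonded to its methylene carbon, and in the product that methylene bridges C5 and C2. The aryl cyclohexyl thiourea is drawn identically on both sides of the arrow; its aryl ring carries two trifluoromethyl groups.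

Open questions for the transition state: do the two new bonds have the same length there, or is one of them shorter? C3-C2 in the transition structure, 2.34 Å, is longer than C7-C5, 2.06 Å. For scale, the product has C7-C5 of length 1.57 Å at the product end of the path and C3-C2 at 1.58 Å at the path's product end.

Throughout, GFN2-xTB yielded the bond orders, of Wiberg's kind. What do the bond orders look like at the transition state? For the new bonds, the computed structure has a bond order of 0.40 for C7-C5 at the saddle and a bond order of 0.24 for C3-C2. For the drawn double bonds, the calculation gives a bond order of 1.37 for C3-C7, a bond order of 1.41 for C5-C4 and a bond order of 1.49 for C9-C2. Opposite them stands a bond order of 1.41 for C4-C9.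

Last questions: how high is the barrier, and where does the step finish?

Both energies and geometries rest on a neural network potential, OrbMol v2. The potential approximates ωB97M-V/def2-TZVPD. Energies and geometries both include a correction from a small network trained on related steps at the potential's target DFT level. For the energies, the measure is gas-phase electronic energy, from the reactant-side minimum; at the reactant end the molecules form a single complex. The climb comes out as a 16.4 kcal/mol barrier. The step closes with a reaction energy that comes to -20.4 kcal/mol, from start to end of the path, where the products remain together as one complex. Only one starting conformer and arrangement of the partners was followed. A hydrogen bond that is not drawn joins a hydrogen on nitrogen of the aryl cyclohexyl thiourea to a carbonyl oxygen at all three points. The carbonyl group on the alkene lies under the diene (endo), and the other approach is not told here.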